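What could the forecaster see? It saw the structures, the bonds that change, the level, the medium and the question. It saw no number of the calculation. So I begin where it began, with the reaction as drawn: `C[N+:4](=[CH2:3])[N-:9]C(=O)C(F)(F)F.NC(=O)[CH:8]=[CH2:1]>>C[N:4]1[CH2:3][C@H:8](C(N)=O)[CH2:1][N:9]1C(=O)C(F)(F)F`.

As drawn, from left to right, this step is a 1,3-dipolar cycloaddition of an azomethine imine to an alkene.

Partner A is `[CH2:3]=[N+:4](C)[N-:9]C(=O)C(F)(F)F`, which bears C3, N4 and N9, and partner B is `[CH2:1]=[CH:8]C(N)=O`, which bears C1 and C8.

I read the drawing atom by atom. C3 is a methylene end, doubly bonded to N4. N4 bears a methyl group and a positive formal charge. N9 bears a negative formal charge and the trifluoroacetyl group. In the other molecule, C8 bears the carbamoyl group and C1 is the methylene end. Two bonds must form, C3-C8 and N9-C1. C3-N4 drops to a single bond. C8-C1 drops to a single bond. The product has a five-membered ring with two adjacent nitrogens.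

Now the forecaster's reasoning, in its order. The forecaster reasoned that the trifluoroacetyl group would pull density from N9. It expected that pull to make the dipole less nucleophilic. The forecaster thought the meeting of the two molecules would not be strongly polarized. It expected the barrier to stand above that of an undamped dipole because the group would dampen the dipole. Next came the lengths. The forecaster reasoned that a deactivated N9 would engage late. It expected a C3-C8 distance typical of a bond on its way and an N9-C1 distance noticeably longer. The forecaster expected both bonds to remain far from their final lengths. It concluded that the transition state would be early.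

That is the whole forecast. I commit to an order for the rest: the barrier, then the lengths, then the cost of reaching the saddle point, then the bond orders.

First the conventions. Here the level is ωB97M-V/def2-TZVP//B3LYP-D3(BJ)/def2-SVP in the gas phase, the energies are given in free energy (harmonic, 1 atm) and a barrier is counted from the separated molecules, unless something else is named. The structure in question is the endo transition state, with the carbamoyl carbonyl group s-cis to the C8-C1 double bond. The path runs in one stage.

How high is the climb? Level after level on the same structures (the saddle point and the minima on both sides, from B3LYP-D3(BJ)/def2-SVP), the barrier in free energy (harmonic, 1 atm) above the separated molecules in the gas phase reads 15.8 kcal/mol at B3LYP-D3(BJ)/def2-SVP, 25.0 kcal/mol at B3LYP/6-31G(d), 17.1 kcal/mol at M06-2X/6-31G(d), 23.1 kcal/mol at ωB97X-D/def2-TZVP and 21.4 kcal/mol at ωB97M-V/def2-TZVP. The blind forecast of 27.0 kcal/mol for the barrier in free energy (harmonic, 1 atm) above the separated molecules at ωB97M-V/def2-TZVP//B3LYP-D3(BJ)/def2-SVP in the gas phase was 5.6 kcal/mol too high.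

Past the saddle point lies the product, with a -27.1 kcal/mol reaction energy between the separate, relaxed molecules of the two sides, in free energy (harmonic, 1 atm) at ωB97M-V/def2-TZVP//B3LYP-D3(BJ)/def2-SVP in the gas phase.

Now the geometry, one bond at a time. The optimised structure has a C3-C8 distance of 2.20 Å at the transition state. The forecast of 2.22 Å for C3-C8 was 0.02 Å too long, which counts as a hit.

I go on to the bond at the nitrogen. The same structure has an N9-C1 distance of 2.19 Å. The forecast of 2.50 Å for N9-C1 was 0.31 Å too long.

For the ring in the product I set down a C3-C8 distance of 1.56 Å at the product end of the path and an N9-C1 distance of 1.48 Å.

What does it cost to bring the two molecules into this shape? The electronic distortion energy of partner A at B3LYP-D3(BJ)/def2-SVP in the gas phase, 17.2 kcal/mol, is larger than that of partner B, 8.3 kcal/mol. Next to that bill stands an electronic interaction energy of -25.6 kcal/mol between the two distorted partners at the transition state at B3LYP-D3(BJ)/def2-SVP in the gas phase.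

Now the orbitals of the two molecules. The gap from the HOMO of partner B to the LUMO of partner A at B3LYP-D3(BJ)/def2-SVP, 4.7 eV, is smaller than the gap from the HOMO of partner A to the LUMO of partner B at B3LYP-D3(BJ)/def2-SVP, 5.9 eV.

Distances are one measure, and I want another. Bond orders are Wiberg bond orders in the IAO basis and charges are IAO charges, at B3LYP-D3(BJ)/def2-SVP.

I start with the new bonds at the saddle point. The bond order of C3-C8 at the transition state, 0.36, and that of N9-C1, 0.34, are about the same. For the old bonds I have a C3-N4 bond order of 1.40 at the transition state and a C8-C1 bond order of 1.48.

Then I ask how much of the change is done. C3-C8 has made 38% of its change in bond order, and N9-C1 has made 35% of its change in bond order. At the transition state, C3-C8 and N9-C1 are about equally far along, and I note a synchronicity of 0.96 at the transition state.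

The two forming bonds have made 37% of their change in bond order on average at the transition state. The blind forecast that the transition state would be early holds: the transition state is early.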